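Read off the drawing, the reactant `N[C:3]1([C:8]#[C:6][NH2:2])C[CH2:5]1` is a cyclopropane in which one ring carbon, C3, carries two groups: an amino group and an alkyne. The alkyne carbon joined to the ring is C8. Its partner C6 bears the second amino group, through N2. C5 is one of the two methylene carbons of the small ring and is bonded to C3. In the product `N[C:3]1=[C:8]([C-:6]=[NH2+:2])[CH2:5]C1` the ring has four members. C3-C5 breaks and C5-C8 forms, so C5 moves from one carbon to its neighbour. As drawn, C3-C8 and C6-N2 rise to double bonds, and C6-C8 drops from a triple to a single bond. C6 is written with a negative charge and N2 with a positive one. The three reacting atoms C3, C5 and C8 form a ring of three at the transition state.

What would one expect from the structures alone? The forecaster reasoned that the product separates charge and that the step should therefore cost energy. It reasoned that the transition state should then look like the product and come late on the path. On the sequence, the forecaster argued that C3-C5 would have to loosen so that C5 could swing toward C8, and it expected the new bond to be completed afterward. The forecaster pictured one continuous stage, since in its view the migrating carbon would never be a free species. The forecaster thought the barrier would be raised by the need to generate a vinyl-type anion and to distort the ring. It expected relief of the small ring and donation from the amino groups to offset that only partly.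

Now the path itself, from the reactant end. Two conventions are needed for it: unless something else is named, an energy here is an electronic energy at B3LYP-D3(BJ)/def2-SVP in the gas phase, and a barrier is counted from the minimum at the reactant end of the path. Also, the bond orders are of Wiberg's kind, in the IAO basis and the charges are IAO charges.

The place to look is the triangle of C3, C5 and C8, at the start of the stretch where bonding changes. In the calculation, 1% into the stretch of the path in which the bonds change, the electronic energy at B3LYP-D3(BJ)/def2-SVP in the gas phase stands at 19.4 kcal/mol above the minimum at the reactant end of the path; C5-C8 is 2.35 Å long (bond order 0.03), C3-C5 is 1.59 Å long (0.85).

Where along this stretch does the top of the hill sit? According to the computed path, the transition state comes at 49% of the stretch of the path in which the bonds change. On its position: the blind forecast that the transition state would be late does not hold: judged by how far the bond changes have come, the transition state is central.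

How do the two bonds at C5 stand there? At that point the bond orders say that at the transition state, C5-C8 is less advanced than C3-C5. Followed along the path, C3-C5 is half changed at 42% of the stretch of the path in which the bonds change, and C5-C8 is half changed at 58% of that stretch. As for the sequence, the blind forecast that C3-C5 would change before C5-C8 along the path has the numbers leaning in its favour: they put C3-C5 ahead, though not by enough on every measure for a firm call. The forecast that the path would run in one stage holds: along the path the bonds change in one stage.

Next to inspect is the other end of the stretch, where the four-membered ring is in place. The same two distances are the ones to read. There, 100% into the stretch of the path in which the bonds change, the electronic energy at B3LYP-D3(BJ)/def2-SVP in the gas phase stands at 16.2 kcal/mol above the minimum at the reactant end of the path; C5-C8 is 1.61 Å long (bond order 0.92), C3-C5 is 2.02 Å long (0.06).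

That leaves the height of the hill. The path's own level gives a barrier in electronic energy above the minimum at the reactant end of the path at B3LYP-D3(BJ)/def2-SVP in the gas phase that comes to 40.5 kcal/mol. A single-point energy on the same geometries yields a barrier in electronic energy above the minimum at the reactant end of the path at ωB97M-V/def2-TZVP//B3LYP-D3(BJ)/def2-SVP in the gas phase that comes to 45.6 kcal/mol. Regarding the height, the blind forecast of 38.0 kcal/mol for the barrier in electronic energy above the minimum at the reactant end of the path at B3LYP-D3(BJ)/def2-SVP in the gas phase was 2.5 kcal/mol too low.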